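`COC(=O)[N-:5]/[N+:8](C)=[N:2]/C.C[CH:1]=[CH2:6]>>COC(=O)[N:5]1[N:8](C)[N:2](C)[CH2:6][C@@H:1]1C`

`CCOC(=O)[N-:5]/[N+:8](C)=[N:2]/C.C[CH:1]=[CH2:6]>>CCOC(=O)[N:5]1[N:8](C)[N:2](C)[CH2:6][C@@H:1]1C`

The pair shown is made of two reactions of a single class: each time, from left to right as drawn, a 1,3-dipolar cycloaddition of an azimine to an alkene.

The methoxycarbonyl member and the ethoxycarbonyl member share one frame. On the left-hand side of each stand two molecules. One is the alkene with its double bond C1-C6, where C1 carries a methyl group and C6 is the methylene end. The other is the azimine, an open chain of three nitrogen atoms: N5 bears the formal negative charge, N8 bears the formal positive charge and a methyl group, N2 bears a methyl group, and a double bond joins N2 and N8. On the right-hand side of each stands one uncharged molecule with a saturated five-membered ring of N5, N8, N2, C6 and C1. This ring has two bonds that the left-hand side lacks: N2-C6 and N5-C1. C6-C1 drops to a single bond, N2-N8 drops to a single bond, and the formal charges on N5 and N8 are gone. The one group changed is the ester group on N5, methoxycarbonyl in the methoxycarbonyl member and ethoxycarbonyl in the ethoxycarbonyl member. On both sides its carbonyl carbon is bonded directly to N5, an atom of a new bond, while the methyl or ethyl end lies further off, on the ester oxygen, two atoms away from N5.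

The same structures, optimised at B3LYP-D3(BJ)/def2-SVP, are used for both kinds of energy, and the harmonic frequencies come from that level; only the kind of energy changes; level and medium stay B3LYP-D3(BJ)/def2-SVP and the gas phase; a difference of 1.0 kcal/mol or less is too close to call; above that, the lower reaction energy is the more negative or less positive one; a reaction energy is, for both members, the difference between the separate, relaxed molecules of the two sides, left-hand side subtracted from right-hand side; in the free energies the temperature is 298.15 K and each molecule is an ideal gas at 1 atm; both reactions join two molecules into one; the entropy lost with the free motion of two molecules enters only the free energy, with a plus sign.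

For the reaction energy in electronic energy the calculation returns -41.7 kcal/mol for the methoxycarbonyl member and -48.2 kcal/mol for the ethoxycarbonyl member; the difference comes to 6.5 kcal/mol, and the lower value belongs to the ethoxycarbonyl member.

Taken in free energy, the reaction energy is -23.1 kcal/mol in the methoxycarbonyl member's case and -29.4 kcal/mol in the ethoxycarbonyl member's; the ethoxycarbonyl member's reaction energy is the lower of the two, by 6.3 kcal/mol.

Subtracting the methoxycarbonyl member's reaction energy from the ethoxycarbonyl member's gives the energy of a formal exchange: the ethoxycarbonyl member's reaction forwards, the methoxycarbonyl member's backwards.

The methoxycarbonyl member's reaction energy shifts by +18.6 kcal/mol between electronic energy and free energy; the ethoxycarbonyl member's shifts by +18.8 kcal/mol: the difference goes from -6.5 kcal/mol to -6.3 kcal/mol, a change of 0.2 kcal/mol.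

In this class, where 300 pairs of 222 reactions are counted, the median shift of a reaction energy is 19.1 kcal/mol in size, the median change of a difference 0.6 kcal/mol; eight in ten differences change by 1.0 kcal/mol or less; of 235 pairs with a lower member in electronic energy, that member is still the lower in free energy in 219, the other one in none, and the call is too close in 16; this pair is one of the pairs counted for the class.

Looking ahead to the next pair of this class, the difference in electronic energy is kept as the estimate in free energy, with 1.0 kcal/mol either way covering eight cases out of ten; the ranking is kept in 219 of 235 ranked pairs; a difference changes by 0.6 kcal/mol in the median, a reaction energy on its own shifts by 19.1 kcal/mol: at least twice as much; what is measured is the change of the kind of energy, not the error of the harmonic treatment.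

This pair's own difference changes by 0.2 kcal/mol between the two settings, within the rule's 1.0 kcal/mol; in electronic energy as in free energy, the lower reaction energy belongs to the ethoxycarbonyl member.

How often such an estimate holds was counted on some computed cases of the class; for further cases it may hold less often.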